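`C[C:3](C[CH:1]=[C:9](C)C)=[C:8]=N`

C3 carries a methyl group and a methylene group, and it is doubly bonded to C8, which is in turn doubly bonded to a nitrogen bearing one hydrogen. The methylene group links C3 to C1, a carbon with one hydrogen. C1 is doubly bonded to C9, and C9 carries two methyl groups. The reaction as drawn is `C[C:3](C[CH:1]=[C:9](C)C)=[C:8]=N>>[H]/N=[C:8]1/[C:3]2(C)C[CH:1]2[C:9]1(C)C`.

Which bonds have to change? Two bonds form, C3-C1 and C9-C8. C3-C8 drops to a single bond, and C9-C1 drops to a single bond. In the drawn product, C3, C1 and the methylene carbon make a three-membered ring, while C3, C1, C9 and C8 make a four-membered ring. C8 keeps its double bond to nitrogen, and the two rings share the bond between C3 and C1.

Which of the two new bonds should begin? The forecaster reasoned that the tether would force C8 onto the carbon with the two methyl groups, and that this would run against the usual electronic preference. It thought that C8 would act as the electrophilic site and that C3 would share nucleophilic character with nitrogen. From the structures it expected C3 to reach C1 first, since the tether should hold these two atoms close. The forecaster pictured the alkene electrons flowing into that bond, with positive charge expected to build on C9 between its two methyl groups. It expected the negative charge left at C8 to spread onto nitrogen.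

What shape should the path have? The forecaster concluded that C9-C8 would close only behind the transition state, and that the path would run in two stages.

Where should the top of the path lie, and how high should it be? The forecaster judged that the transition state would be late, since the reorganization at C3 and C1 should take substantial progress before the energy topped out. It reasoned that building both small rings at once would raise the barrier. It thought that the methyl groups on C9 would offset this only in part.

Now to the calculation. The level is B3LYP-D3(BJ)/def2-SVP in the gas phase and the energies are given in electronic energy, unless something else is named; a barrier is counted from the minimum at the reactant end of the path. By bond order is meant the Wiberg bond order in the IAO basis.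

The lengths of the two new bonds are the thing to look at on the climb, and at 25% of the stretch of the path in which the bonds change the electronic energy at B3LYP-D3(BJ)/def2-SVP in the gas phase is 32.8 kcal/mol above the minimum at the reactant end of the path, with C3-C1 at 2.19 Å (bond order 0.16), C9-C8 at 1.99 Å (0.37).

Where does the transition state lie? The transition state comes at 33% of the stretch of the path in which the bonds change. On its place along the path, the blind forecast that the transition state would be late does not hold: judged by how far the bond changes have come, the transition state is central.

What do the two new bonds look like at that point? At 33% of the stretch of the path in which the bonds change the electronic energy at B3LYP-D3(BJ)/def2-SVP in the gas phase is 34.3 kcal/mol above the minimum at the reactant end of the path, with C3-C1 at 2.17 Å (bond order 0.26), C9-C8 at 1.86 Å (0.53). At the transition state, C3-C1 is less advanced than C9-C8.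

How high is the saddle point? The climb to it amounts to a barrier in electronic energy above the minimum at the reactant end of the path at B3LYP-D3(BJ)/def2-SVP in the gas phase that comes to 34.3 kcal/mol. Beside it stands a barrier in electronic energy above the minimum at the reactant end of the path at ωB97M-V/def2-TZVP//B3LYP-D3(BJ)/def2-SVP in the gas phase that comes to 37.5 kcal/mol. As to the height, the blind forecast of 32.0 kcal/mol for the barrier in electronic energy above the minimum at the reactant end of the path at B3LYP-D3(BJ)/def2-SVP in the gas phase came out 2.3 kcal/mol too low.

Do the two bonds change together or one after the other? C9-C8 is half changed at 30% of the stretch of the path in which the bonds change, and C3-C1 is half changed at 46% of that stretch. In the matter of sequence, the blind forecast that C3-C1 would change before C9-C8 along the path does not hold: along the path C3-C1 lags behind C9-C8. The forecast that the path would run in two stages does not hold: the path has a single stage.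

What is left to see on the way down? The other end of that stretch shows both new bonds again, and at 100% of the stretch of the path in which the bonds change the electronic energy at B3LYP-D3(BJ)/def2-SVP in the gas phase is 13.1 kcal/mol above the minimum at the reactant end of the path, with C3-C1 at 1.64 Å (bond order 0.80), C9-C8 at 1.53 Å (0.93).

At 100% of that stretch the path is not yet at its end: the energy there lies 12.3 kcal/mol above the minimum at the product end of the path. For the whole reaction, the calculation gives a reaction energy in electronic energy between the minima at the two ends of the path at B3LYP-D3(BJ)/def2-SVP in the gas phase that comes to 0.8 kcal/mol. On the same geometries ωB97M-V/def2-TZVP gives this step a reaction energy of -3.1 kcal/mol. Whether the step is uphill or downhill therefore depends on the level.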